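As drawn, `CC(C)C/[CH:4]=[CH:2]\[O:7][CH2:6][CH:1]=[CH2:5]` is an allyl vinyl ether. O7 links the vinyl carbon C2 to the allylic methylene C6. C4, the outer vinyl carbon, carries an isobutyl chain, cis to the oxygen across the double bond, and C5 is an unsubstituted methylene end. In the product `CC(C)C[C@H:4]([CH2:5][CH:1]=[CH2:6])[CH:2]=[O:7]`, C4-C5 is a new bond and O7-C6 is lost. C2-O7 rises to a double bond, giving an aldehyde, and C6-C1 rises to a double bond as well. C4-C2 drops to a single bond, as does C1-C5 likewise. At the transition state the reacting atoms form a ring of six atoms, in the boat shape.

The forecaster reasoned that trading a carbon-oxygen single bond and a carbon-carbon double bond for a carbon-carbon single bond and a carbonyl group should release energy. It thought that the alkyl group on C4 would change this hardly at all. For the barrier, the forecaster assumed a value for a plain allyl vinyl ether passing through a chair. It reasoned that the boat would cost extra through eclipsing across the ring and a poorer alignment of the two pi fragments. The isobutyl group was thought to add next to nothing either way.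

A convention comes before any energy: what follows is electronic energy at ωB97M-V/def2-TZVP on geometries from B3LYP-D3(BJ)/def2-SVP in the gas phase wherever nothing else is named, with each barrier counted from the reactant at its lowest located minimum. For this saddle point the calculation gives a barrier in electronic energy above the reactant at its lowest located minimum at ωB97M-V/def2-TZVP//B3LYP-D3(BJ)/def2-SVP in the gas phase that comes to 37.0 kcal/mol. The blind forecast of 31.0 kcal/mol for the barrier in electronic energy above the reactant at its lowest located minimum at ωB97M-V/def2-TZVP//B3LYP-D3(BJ)/def2-SVP in the gas phase was 6.0 kcal/mol too low. On the energy of the step as a whole, the blind forecast of -18.0 kcal/mol for the reaction energy in electronic energy between the separate, relaxed molecules of the two sides at ωB97M-V/def2-TZVP//B3LYP-D3(BJ)/def2-SVP in the gas phase was 1.0 kcal/mol too low, which counts as a hit.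

That figure is one of several for the same saddle point. With zero-point energy included one obtains a barrier in electronic energy with zero-point energy above the reactant at its lowest located minimum at ωB97M-V/def2-TZVP//B3LYP-D3(BJ)/def2-SVP in the gas phase that comes to 35.5 kcal/mol. The next kind is a barrier in enthalpy above the reactant at its lowest located minimum at ωB97M-V/def2-TZVP//B3LYP-D3(BJ)/def2-SVP in the gas phase that comes to 35.1 kcal/mol. The harmonic treatment then yields a barrier in free energy (harmonic, 1 atm) above the reactant at its lowest located minimum at ωB97M-V/def2-TZVP//B3LYP-D3(BJ)/def2-SVP in the gas phase that comes to 36.9 kcal/mol. In the treatment of low modes after Grimme, the entropy of each vibration is placed between that of a harmonic oscillator and that of a free rotor, closer to the rotor the softer the vibration, while zero-point energy and enthalpy stay harmonic. Applied here, it leads to a barrier in free energy (low modes after Grimme, 1 atm) above the reactant at its lowest located minimum at ωB97M-V/def2-TZVP//B3LYP-D3(BJ)/def2-SVP in the gas phase that comes to 36.2 kcal/mol. The other standard state has a barrier in free energy (low modes after Grimme, 1 M) above the reactant at its lowest located minimum at ωB97M-V/def2-TZVP//B3LYP-D3(BJ)/def2-SVP in the gas phase that comes to 36.2 kcal/mol.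

Next the level of theory: on the geometries optimised at B3LYP-D3(BJ)/def2-SVP, the saddle point's and those of the minima on both sides, the barrier in electronic energy above the reactant at its lowest located minimum in the gas phase comes to 30.5 kcal/mol at B3LYP-D3(BJ)/def2-SVP, 32.4 kcal/mol at B3LYP/6-31G(d), 38.1 kcal/mol at ωB97X-D/def2-SVP and 37.0 kcal/mol at ωB97M-V/def2-TZVP. Against the level of the geometry, going from B3LYP-D3(BJ)/def2-SVP to B3LYP/6-31G(d)//B3LYP-D3(BJ)/def2-SVP, in electronic energy in the gas phase, raises the barrier, counted from the reactant at its lowest located minimum, by 1.9 kcal/mol. Likewise, going from B3LYP-D3(BJ)/def2-SVP to ωB97X-D/def2-SVP//B3LYP-D3(BJ)/def2-SVP, in electronic energy in the gas phase, raises the barrier, counted from the reactant at its lowest located minimum, by 7.6 kcal/mol.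

The medium remains. Going from the gas phase to a conductor-like polarizable continuum model of toluene at B3LYP-D3(BJ)/def2-SVP, in electronic energy, moves the barrier, counted from the reactant at its lowest located minimum, by 0.6 kcal/mol, which counts as about the same. Going from the gas phase to the SMD (solvation model based on density) continuum model of toluene at B3LYP-D3(BJ)/def2-SVP, in electronic energy, moves the barrier, counted from the reactant at its lowest located minimum, by 0.5 kcal/mol, which counts as about the same. For the second solvent, going from the gas phase to a conductor-like polarizable continuum model of acetonitrile at B3LYP-D3(BJ)/def2-SVP, in electronic energy, lowers the barrier, counted from the reactant at its lowest located minimum, by 1.2 kcal/mol. Going from the gas phase to the SMD (solvation model based on density) continuum model of acetonitrile at B3LYP-D3(BJ)/def2-SVP, in electronic energy, moves the barrier, counted from the reactant at its lowest located minimum, by 0.8 kcal/mol, which counts as about the same.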